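Which of the two new bonds in this step has come further at the transition state, and how high is the barrier? The step as drawn is `C[Si](C)(C)[c:4]1[cH:7][cH:8]o[cH:1]1.FC[CH:6]=[O:5]>>C[Si](C)(C)[C:4]1=[CH:7][C@@H:8]2O[C@H:1]1[C@H:6](CF)[O:5]2`. As drawn, from left to right, this step is a hetero-Diels-Alder reaction of a diene with a heterodienophile. Partner A is `C[Si](C)(C)[c:4]1[cH:7][cH:8]o[cH:1]1`, which bears C1, C4, C7 and C8, and partner B is `[O:5]=[CH:6]CF`, which bears O5 and C6.

Partner A is a five-membered ring with one oxygen; C1 and C8 are the two carbons bound to that oxygen, and the trimethylsilyl group stands on C4, the neighbour of C1. In partner B, C6 carries a hydrogen and the fluoromethyl group and is double-bonded to O5. Two bonds form, C1-C6 and C8-O5, so a bridge of two atoms spans the five-membered ring. C1-C4 and C7-C8 drop to single bonds, C4-C7 rises to a double bond, and C6-O5 drops to a single bond. C1 stands beside the silyl-bearing carbon and C8 stands apart from it, and the two ends of the new bridge differ as well, one carbon and one oxygen. Do the two new bonds grow evenly? Which partner gives electrons, and what does it cost to bend each one into shape?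

The reacting atoms form a ring of six atoms in this endo transition state. The optimised saddle point has a single imaginary frequency of 485i cm-1 and C1-C6 at 1.85 Å and C8-O5 at 2.02 Å at the transition state. Beyond it lie C1-C6 at 1.57 Å at the product end of the path and C8-O5 at 1.46 Å. By bond order is meant the Wiberg bond order in the IAO basis, at B3LYP-D3(BJ)/def2-SVP. C1-C6 is further along than C8-O5 at the transition state, because the bond order of C1-C6 at the transition state, 0.60, is larger than that of C8-O5, 0.36. C1-C6 has covered 64% of the way to its product bond order at the transition state, and C8-O5 has covered 40% of the way to its product bond order. On average the two forming bonds stand at 52% of their change in bond order, and this is a central transition state. The path runs in one stage. The carbons of the former ring show C4-C7 with a bond order of 1.59 at the transition state, C1-C4 with a bond order of 1.18 and C7-C8 with a bond order of 1.25.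

Turning to the electrons, the gap from the HOMO of partner A to the LUMO of partner B at B3LYP-D3(BJ)/def2-SVP, 5.0 eV, is smaller than the gap from the HOMO of partner B to the LUMO of partner A at B3LYP-D3(BJ)/def2-SVP, 7.7 eV. Energies are given in electronic energy at ωB97M-V/def2-TZVP//B3LYP-D3(BJ)/def2-SVP in the gas phase and a barrier is counted from the separated molecules, unless something else is named. What does the bending cost? The electronic distortion energy of partner B at B3LYP-D3(BJ)/def2-SVP in the gas phase, 21.1 kcal/mol, is smaller than that of partner A, 29.7 kcal/mol. Set against the interaction of the two partners, the 29.7 kcal/mol of electronic energy to distort partner A, the 21.1 kcal/mol of electronic energy to distort partner B and the electronic interaction energy of -34.9 kcal/mol between them add up to the barrier of 15.9 kcal/mol in electronic energy above the separated molecules at B3LYP-D3(BJ)/def2-SVP in the gas phase. The calculation puts the step at a barrier of 20.0 kcal/mol above the separated molecules, in electronic energy at ωB97M-V/def2-TZVP//B3LYP-D3(BJ)/def2-SVP in the gas phase. Its end point is a -1.8 kcal/mol reaction energy between the separate, relaxed molecules of the two sides, in electronic energy at ωB97M-V/def2-TZVP//B3LYP-D3(BJ)/def2-SVP in the gas phase.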